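Start with the groups on the reacting atoms, and read them off the drawing: `FC(F)(F)/[CH:7]=[CH:6]/COC/[CH:2]=[CH:9]/[CH:5]=[CH2:4]>>FC(F)(F)[C@H:7]1[CH2:4][CH:5]=[CH:9][C@H:2]2COC[C@@H:6]21`. The step drawn here, read from left to right, is an intramolecular Diels-Alder reaction. What sits on C7? The trifluoromethyl group, and C7 is joined by a double bond to C6. C6 carries a methylene group that leads to the ether oxygen, and a second methylene group links that oxygen to C2. From C2 you walk along a diene: a double bond from C2 to C9, a single bond from C9 to C5, a double bond from C5 to C4. And C4? It is a terminal methylene carbon, bonded to C5 and two hydrogens. Your reactant, `[CH2:4]=[CH:5]/[CH:9]=[CH:2]/COC/[CH:6]=[CH:7]/C(F)(F)F`, is one open chain with an ether link in its middle. Now look at the right side. Two bonds form, C4-C7 and C2-C6. C5-C9 rises to a double bond. C4-C5 drops to a single bond, C9-C2 drops to a single bond, and C7-C6 drops to a single bond. What do you have then? The product, `FC(F)(F)[C@H:7]1[CH2:4][CH:5]=[CH:9][C@H:2]2COC[C@@H:6]21`, is bicyclic: a six-membered carbocycle fused to a five-membered ring that holds the oxygen. In it, C7 lies between C4 and C6, and C2 and C6 are the two fusion carbons. The drawing fixes the configuration at C7, C2 and C6. Both levels are run on one set of geometries, from B3LYP-D3(BJ)/def2-SVP; the energies are electronic, in the gas phase; a reaction energy is the difference between the reactant and the product, each at its lowest located minimum. The reaction energy of this step is -35.2 kcal/mol at M06-2X/def2-TZVP, -38.2 kcal/mol at ωB97M-V/def2-TZVP: a shift of -3.0 kcal/mol. In this class, with 360 steps counted, the median shift is -3.2 kcal/mol and eight of ten fall between -4.0 kcal/mol and -2.5 kcal/mol; among those counted, this step lies inside that span. For a further step of this class, the class's rule gives its reaction energy at ωB97M-V/def2-TZVP as the one at M06-2X/def2-TZVP less 3.2 kcal/mol; the margin is 0.8 kcal/mol, that span's farthest reach from its median; that margin is on the change of level alone. Applied to this step, the rule turns -35.2 kcal/mol into -38.4 kcal/mol (less 3.2 kcal/mol); the value computed at ωB97M-V/def2-TZVP is -38.2 kcal/mol, a gap of 0.2 kcal/mol, inside the margin.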